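In the reactant `C=[C:3]1N[C:4](O)([NH:2][C-:7]=[NH2+])[O:5]1` a four-membered ring holds C3, a nitrogen, C4 and O5. C3 carries an exocyclic methylene group. C4 carries a hydroxyl group and the exocyclic nitrogen N2, and N2 is bonded to C7, a carbon drawn with a negative formal charge next to a positively charged terminal nitrogen. In the product `[H]/[N:2]=[C:7](\N)[C:3](=C)N[C:4](O)=[O:5]` the ring is gone. C7 is now attached to C3, and C4 sits in a carbamic acid group.

Reading the two drawings against each other gives the bond changes. C7-C3 forms. C3-O5 breaks, and C4-N2 breaks. C7-N2 rises to a double bond, C4-O5 rises to a double bond, and the bond from C7 to the terminal nitrogen drops to a single bond. At the saddle point the reacting atoms C7, C3, O5, C4 and N2 form a ring of five atoms. The saddle point and the minima on both sides of it were optimised at B3LYP-D3(BJ)/def2-SVP, and the remaining levels enter as single points on those structures.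

Two things are open. How high is the barrier of this step? By how much does the number differ once these structures are taken to each of the three remaining levels?

As a convention, what follows is electronic energy at B3LYP-D3(BJ)/def2-SVP in the gas phase wherever nothing else is named, with each barrier counted from the minimum at the reactant end of the path. The shifts come before the barriers, beginning with the level that keeps the basis set of the geometry: in electronic energy in the gas phase, the change from B3LYP-D3(BJ)/def2-SVP to B3LYP/def2-SVP//B3LYP-D3(BJ)/def2-SVP raises the barrier, counted from the minimum at the reactant end of the path, by 1.1 kcal/mol. For the next level, in electronic energy in the gas phase, the change from B3LYP-D3(BJ)/def2-SVP to M06-2X/def2-TZVP//B3LYP-D3(BJ)/def2-SVP moves the barrier, counted from the minimum at the reactant end of the path, by 0.2 kcal/mol, which counts as about the same. For the final level of the series, in electronic energy in the gas phase, the change from B3LYP-D3(BJ)/def2-SVP to ωB97M-V/def2-TZVP//B3LYP-D3(BJ)/def2-SVP moves the barrier, counted from the minimum at the reactant end of the path, by 0.3 kcal/mol, which counts as about the same.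

As for the barriers themselves, keeping the structures of the saddle point and of the minima on both sides as B3LYP-D3(BJ)/def2-SVP gave them, the barrier in electronic energy above the minimum at the reactant end of the path in the gas phase is 51.6 kcal/mol at B3LYP-D3(BJ)/def2-SVP, 52.7 kcal/mol at B3LYP/def2-SVP, 51.8 kcal/mol at M06-2X/def2-TZVP and 51.3 kcal/mol at ωB97M-V/def2-TZVP.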